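Exam question: which bonds change in the step `CC[C:7](=[S:4])[O:6][c:8]1ccccc1>>CC[C:7]([S:4][c:8]1ccccc1)=[O:6]`, what does each reacting atom bear at either end, and how high is its barrier? In the reactant `CC[C:7](=[S:4])[O:6][c:8]1ccccc1`, C7 bears an ethyl group, a double bond to S4 and a single bond to O6, and O6 links C7 to C8, a carbon of an unsubstituted phenyl ring. The molecule is a derivative of propanoic acid in which sulfur takes the place of the carbonyl oxygen. The step drawn here, read from left to right, is a 1,3 shift of an aryl group from oxygen to sulfur in O-aryl thiono compounds. In the reactant, S4 carries no substituent and is the terminal atom of the thiocarbonyl group. C8-O6 breaks. C8-S4 forms, and in the product `CC[C:7](=[O:6])[S:4][c:8]1ccccc1`, a thioester, S4 bridges C7 and C8. C7-S4 drops to a single bond, O6-C7 rises to a double bond, and O6 is now the carbonyl oxygen on C7. Counted from the reactant at its lowest located minimum: electronic energies, gas phase, geometries from B3LYP-D3(BJ)/def2-SVP throughout. From B3LYP/def2-SVP to B3LYP-D3(BJ)/def2-SVP this step's barrier goes from 42.5 kcal/mol to 42.1 kcal/mol: by -0.4 kcal/mol. Computed alike, 253 steps of its class show a median move of -0.2 kcal/mol; eight of ten of those steps lie between -0.5 kcal/mol and +0.3 kcal/mol: this step lies inside that span. The class's median move is small, -0.2 kcal/mol, so it is the allowance that counts; take what B3LYP/def2-SVP gives for the barrier of a next step computed alike, add the class's median, and the result estimates the B3LYP-D3(BJ)/def2-SVP barrier within an allowance of 0.5 kcal/mol: the sum lay that near in eight of ten or more of the steps counted. With nothing added this step's barriers at B3LYP/def2-SVP and at B3LYP-D3(BJ)/def2-SVP lie 0.4 kcal/mol apart; the sum comes to 42.3 kcal/mol with the median, 0.2 kcal/mol away: within the allowance. This step is itself among the 253 steps counted.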